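Bonds to make and break, with the labels of `N#Cc1ccc(-c2cccc([C:5]3=[CH:3][C:8](=[O:1])[C:6](=[O:2])[O:9]3)c2)cc1>>N#Cc1ccc(-c2cccc([C:5]([CH:3]=[C:8]=[O:1])=[O:9])c2)cc1.[C-:6]#[O+:2]`: O9-C6 breaks, C6-C8 breaks, and no pair of atoms that stands apart on the left gets a new bond. The step drawn here, read from left to right, is a loss of carbon monoxide from a furan-2,3-dione to an alpha-oxoketene.

Left side, one molecule: a five-membered ring of four carbons and one oxygen, with two carbonyl groups on neighbouring ring carbons. C6 is the carbonyl carbon of a cyclic ester, doubly bonded to O2, and it stands between O9 and C8, so both bonds that break end at C6. C8 is the ketone carbon, doubly bonded to O1. The ring's carbon-carbon double bond is C3-C5, and C5 is the ring carbon bonded to O9. C3 bears one hydrogen. C5 bears the aryl group: a benzene ring with a para-cyanophenyl group meta to C5.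

Right side, two molecules. With O9-C6 and C6-C8 broken, C6 and O2 end up as carbon monoxide, `[C-:6]#[O+:2]`: C6-O2 is triple there, with the formal negative charge on C6 and the positive one on O2. The remaining atoms make up the open chain of `N#Cc1ccc(-c2cccc([C:5](=[O:9])[CH:3]=[C:8]=[O:1])c2)cc1`. There O9-C5 rises to a double bond, which makes C5 a ketone carbon. C3-C5 drops to a single bond. C8-C3 rises to a double bond, which makes C8 the ketene carbon.

The two reaction energies told here are taken between the separate, relaxed molecules of the two sides, as the product side's energy less the reactant side's; the geometries, the harmonic frequencies and the energies all come from one level, B3LYP-D3(BJ)/def2-SVP in the gas phase; the class is one in which one molecule becomes two; 298.15 K, every species an ideal gas at 1 atm. For this step the calculation gives a reaction energy of 21.8 kcal/mol in electronic energy and of 5.7 kcal/mol in free energy: its correction is -16.1 kcal/mol. One molecule ends as two, so vibration has turned into free motion: the entropy term alone comes to -13.4 kcal/mol; the remaining -2.7 kcal/mol of the correction comes from zero-point energy and thermal enthalpy. For the 8,144 computed steps of whatever class in which one molecule becomes two, the largest with 24 non-hydrogen atoms, -15.1 kcal/mol is the median correction, and from -17.1 kcal/mol to -13.3 kcal/mol lie four in five; without a class to go by, the estimate is the electronic reaction energy less 15.1 kcal/mol, give or take 2.0 kcal/mol. The margin is too narrow for some kinds of splitting, though, which take off about 18 kcal/mol. Counting this class alone, 350 steps give a median correction of -15.7 kcal/mol, four in five between -16.2 kcal/mol and -14.9 kcal/mol; this step lies inside that range. The reaction energy in free energy of a further step of this class is estimated by its electronic reaction energy less 15.7 kcal/mol, the margin being 0.8 kcal/mol, that range's farthest reach from its median; the margins told here describe the correction's spread, not the reaction energy's accuracy. This step by the coarser rule: 6.7 kcal/mol, against 5.7 kcal/mol from the calculation, a gap of 1.0 kcal/mol, inside that rule's margin of 2.0 kcal/mol. Worked with the class's median, 21.8 kcal/mol less 15.7 kcal/mol comes to 6.1 kcal/mol, 0.4 kcal/mol from the computed 5.7 kcal/mol, inside the class's margin of 0.8 kcal/mol; on this step the class's rule is the closer of the two. On the same geometries the more reliable ωB97M-V/def2-TZVP gives this step an electronic reaction energy of +13.8 kcal/mol. In free energy that makes -2.3 kcal/mol, which is downhill, not uphill.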